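`Clc1cccc(/[CH:2]=[S+:9]/[O-:3])c1.C[C:6]#[C:4]C(F)F`

On one side of every member stands the sulfine `Clc1cccc(/[CH:2]=[S+:9]/[O-:3])c1`: C2 carries a hydrogen and a chlorinated phenyl ring, and S9 links C2 to O3. On the other side stands an alkyne. Its C6 carries a methyl group, and its C4 carries the group that varies. That group sits directly on a reacting atom, the very carbon that C2 will reach.

What happens when the two partners meet? For the difluoromethyl member the step is drawn as `Clc1cccc(/[CH:2]=[S+:9]/[O-:3])c1.C[C:6]#[C:4]C(F)F>>C[C:6]1=[C:4](C(F)F)[C@H:2](c2cccc(Cl)c2)[S:9][O:3]1`. Two new bonds form, C2-C4 and O3-C6. C2-S9 drops to a single bond, and the triple bond C4-C6 becomes the double bond of the new ring. At the transition state the reacting atoms C2, S9, O3, C6 and C4 form a ring of five atoms, and this holds for all four members.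

What differs from member to member? Only the alkyne: `C[C:6]#[C:4]C(F)F` in the difluoromethyl member, `C[C:6]#[C:4]SC` in the methylthio member, `C[C:6]#[C:4]CC#N` in the cyanomethyl member and `C[C:6]#[C:4]CO` in the hydroxymethyl member. The members fall into groups by the atom attached to C4. In three of them that atom is a carbon. The difluoromethyl member has two fluorines on this carbon, while the cyanomethyl and hydroxymethyl members have a methylene there, with the cyano or the hydroxyl group one step further out. The methylthio member stands apart, with a sulfur on C4 and a methyl group beyond it.

What would each group do to the barrier? The forecaster reasoned that the barrier would depend on how low the empty orbital of the alkyne lay and how little the group got in the way of C2. The forecaster expected that the difluoromethyl group would pull density out of the triple bond and lower that orbital, so that this compact group should give the lowest barrier. The cyanomethyl group should do the same more weakly through its methylene, and that member should come next. The hydroxymethyl group should withdraw only weakly. The forecaster argued that its hydroxyl would bind to O3 in the complex and would lift the barrier counted from there. Last, the forecaster expected that the methylthio member would have the highest barrier, with the sulfur lone pair raising the orbitals of the alkyne and polarising the triple bond against the bonds that form. The forecaster also thought that this group would be the largest one at the forming C2-C4 bond.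

How high are the four barriers? Barriers are counted from the complex of the two partners; unless something else is named they are given in electronic energy, in the gas phase, at ωB97M-V/def2-TZVP//B3LYP-D3(BJ)/def2-SVP. The blind forecast that the barriers would rise in the order the difluoromethyl member, the cyanomethyl member, the hydroxymethyl member and the methylthio member does not hold: in rising order of the barrier in electronic energy above the complex of the two partners at ωB97M-V/def2-TZVP//B3LYP-D3(BJ)/def2-SVP in the gas phase: the difluoromethyl member, 21.4 kcal/mol; the methylthio member, 22.8 kcal/mol; the hydroxymethyl member, 23.9 kcal/mol, and the cyanomethyl member, 24.1 kcal/mol, about the same.

How wide is the spread? The four barriers span a range of 2.7 kcal/mol between the lowest and the highest value of the barrier in electronic energy above the complex of the two partners at ωB97M-V/def2-TZVP//B3LYP-D3(BJ)/def2-SVP in the gas phase in the series. The level of the geometries gives a range of 1.6 kcal/mol between the lowest and the highest value of the barrier in electronic energy above the complex of the two partners at B3LYP-D3(BJ)/def2-SVP in the gas phase in the series.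

Does the reaction energy move with the barrier from member to member? In rising order of the reaction energy in electronic energy between the minima at the two ends of the path at ωB97M-V/def2-TZVP//B3LYP-D3(BJ)/def2-SVP in the gas phase: the difluoromethyl member, -50.4 kcal/mol; the hydroxymethyl member, -48.6 kcal/mol, and the methylthio member, -48.3 kcal/mol, and the cyanomethyl member, -48.0 kcal/mol, about the same.

How far have the new bonds come at the saddle point? By bond order is meant the Wiberg bond order in the IAO basis, at B3LYP-D3(BJ)/def2-SVP. The transition state is early in all four members. Taken singly, in the member with the hydroxyl group, C2-C4 has covered 34% of the way to its product bond order at the transition state of the hydroxymethyl member, and O3-C6 has covered 26% of the way to its product bond order. With sulfur on C4, C2-C4 has covered 31% of the way to its product bond order at the transition state of the methylthio member, and O3-C6 has covered 26% of the way to its product bond order. The cyano group on its methylene goes with this count: C2-C4 has covered 32% of the way to its product bond order at the transition state of the cyanomethyl member, and O3-C6 has covered 25% of the way to its product bond order. For the two fluorines, C2-C4 has covered 32% of the way to its product bond order at the transition state of the difluoromethyl member, and O3-C6 has covered 26% of the way to its product bond order.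

How evenly do the two new bonds move? The pair with a methylene on C4 shows a synchronicity of 0.86 at the transition state of the hydroxymethyl member and a synchronicity of 0.87 at the transition state of the cyanomethyl member. The other two show a synchronicity of 0.90 at the transition state of the difluoromethyl member and a synchronicity of 0.91 at the transition state of the methylthio member.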